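Start where the forecaster started: it could see the drawn structures, the bonds that change, the level, the medium and the question, and it could see no number from the calculation. You are in the same seat, so here is the step as drawn: `O=C(N/N=C(\C=C\c1cccc[c:7]1[O-:5])c1cc(O)ccc1O)Nc1ccc(Br)cc1.[CH3:6][Cl:2]>>O=C(N/N=C(\C=C\c1cccc[c:7]1[O:5][CH3:6])c1cc(O)ccc1O)Nc1ccc(Br)cc1.[Cl-:2]`. As drawn, from left to right, this step is a displacement of halide from an alkyl halide by an aryloxide.

What can you read off the drawing? In the reactants O5 is bonded to the ring carbon C7 and carries a formal negative charge, and C6 is bonded to Cl2 and three hydrogens. In the products O5-C6 is a new bond and C6-Cl2 is lost, and chloride stands alone.

So how high should the barrier be, and how long should the two bonds be at the saddle point? The forecaster pictured O5 attacking C6 opposite the chlorine. It reasoned that a methyl carbon would offer no hindrance, so the barrier should depend on the electronic character of the nucleophile and on the lack of solvent. The forecaster thought that a bare localized oxygen anion would react with almost no intrinsic barrier. The forecaster argued that this oxygen would be much less reactive, and it reasoned that its charge would spread into the ring and on into the conjugated hydrazone unit. The transition state should give up some of that delocalization to push charge back onto O5, and that should raise the barrier above that of simple phenoxide. It expected the transition state to be a little tighter than the partners before it, so the free energy correction should be slightly positive. It expected a roughly central transition state, with C6-Cl2 stretched. O5-C6 should have a fairly typical length for a weak oxygen nucleophile attacking a methyl halide.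

Now you can open the calculation. Unless something else is named, an energy here is a free energy (low modes after Grimme, 1 atm) from OrbMol v2 in the gas phase and a barrier is counted from the complex of the two partners. OrbMol v2, a neural network potential taught on ωB97M-V/def2-TZVPD results, gave the structures and energies; only one starting conformer was followed.

How high is the barrier, then? The calculation arrives at a barrier that comes to 21.1 kcal/mol. The blind forecast of 20.0 kcal/mol for the barrier was 1.1 kcal/mol too low, which counts as a hit.

Next come the bonds. Bond orders are Wiberg bond orders from GFN2-xTB and charges are GFN2-xTB charges, on the potential's geometries.

Take the bond that breaks. The optimised structures have C6-Cl2 measuring 1.79 Å at the reactant end of the path and C6-Cl2 measuring 2.18 Å at the transition state. The forecast of 2.15 Å for C6-Cl2 was 0.03 Å too short, which counts as a hit. The saddle point also shows C6-Cl2 with a bond order of 0.51, and the chloromethane has taken up charge at the transition state.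

And the other partner? The substrate has given up charge at the transition state. The same structure shows C7-O5 with a bond order of 1.30 at the transition state and O5-C6 with a bond order of 0.36.

Where does the new bond stand? The product has O5-C6 measuring 1.43 Å at the product end of the path, and the saddle point has O5-C6 measuring 2.04 Å at the transition state. The forecast of 1.95 Å for O5-C6 was 0.09 Å too short, which counts as a hit.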